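One bond to hydrogen has to break and one has to form in `C/[C:4](=[CH:1]/[CH-:10][N+:5](C1CCC1)=[CH2:8])[CH3:2]>>C[C:4](/[CH:1]=[CH:10]\[N:5](C1CCC1)[CH3:8])=[CH2:2]`: H2-C2 breaks and H2-C8 forms. C4 carries two methyl groups, and C2 is the one that gives up H2. The receiving carbon, C8, is the methylene end attached to N5. Walk along the chain from C2 through C4, C1, C10 and N5 to C8 and you count six atoms. The drawn bonds along that chain change too: C2-C4 rises to a double bond, C4-C1 drops to a single bond, C1-C10 rises to a double bond, and N5-C8 drops to a single bond. The reactant has a formal plus on N5 and a formal minus on C10, and the product `[CH2:2]=[C:4](C)/[CH:1]=[CH:10]\[N:5]([CH3:8])C1CCC1` has neither. The four-membered ring on N5 stays as drawn.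

As drawn, from left to right, this step is a [1,6] shift of hydrogen from a methyl group, cis to the dipole on the far carbon of the vinyl group, to the methylene end of a vinyl azomethine ylide, giving an N-methyl-1-aminodiene.

How high is the climb for H2? From which point is that climb counted? And how far does the number move when the method or the surrounding medium is changed?

We need one convention before any energy: energies are given in electronic energy at ωB97M-V/def2-TZVP//B3LYP-D3(BJ)/def2-SVP in the gas phase and a barrier is counted from the reactant at its lowest located minimum, unless something else is named. On that count, the transfer of H2 faces a barrier that comes to 9.2 kcal/mol above the reactant at its lowest located minimum, in electronic energy at ωB97M-V/def2-TZVP//B3LYP-D3(BJ)/def2-SVP in the gas phase.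

A second starting point is available, the minimum that the path itself reaches on the reactant side. From that point, the same saddle point has a barrier that comes to 6.4 kcal/mol above the minimum at the reactant end of the path, in electronic energy at ωB97M-V/def2-TZVP//B3LYP-D3(BJ)/def2-SVP in the gas phase.

Now go back to the first starting point and try other methods on the same structures. Keeping the structures of the saddle point and of the minima on both sides as B3LYP-D3(BJ)/def2-SVP gave them, the barrier in electronic energy above the reactant at its lowest located minimum in the gas phase is 7.1 kcal/mol at B3LYP-D3(BJ)/def2-SVP, 9.5 kcal/mol at B3LYP-D3(BJ)/def2-TZVP, 10.0 kcal/mol at M06-2X/def2-TZVP, 5.3 kcal/mol at PBE0-D3(BJ)/def2-SVP and 9.2 kcal/mol at ωB97M-V/def2-TZVP.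

Each method can also be set against the one that produced the geometries. For the first comparison, in electronic energy in the gas phase, the change from B3LYP-D3(BJ)/def2-SVP to B3LYP-D3(BJ)/def2-TZVP//B3LYP-D3(BJ)/def2-SVP raises the barrier, counted from the reactant at its lowest located minimum, by 2.4 kcal/mol. For the second, in electronic energy in the gas phase, the change from B3LYP-D3(BJ)/def2-SVP to M06-2X/def2-TZVP//B3LYP-D3(BJ)/def2-SVP raises the barrier, counted from the reactant at its lowest located minimum, by 2.9 kcal/mol. For the third, in electronic energy in the gas phase, the change from B3LYP-D3(BJ)/def2-SVP to PBE0-D3(BJ)/def2-SVP//B3LYP-D3(BJ)/def2-SVP lowers the barrier, counted from the reactant at its lowest located minimum, by 1.8 kcal/mol.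

A synthetic chemist picks a solvent early, and the calculation tries two of them, each in two continuum models. For the first solvent, the barrier, counted from the reactant at its lowest located minimum, moves by 0.6 kcal/mol on the way from the gas phase into a conductor-like polarizable continuum model of acetonitrile, at B3LYP-D3(BJ)/def2-SVP, in electronic energy: the two values count as about the same, and the barrier, counted from the reactant at its lowest located minimum, moves by 0.6 kcal/mol on the way from the gas phase into the SMD (solvation model based on density) continuum model of acetonitrile, at B3LYP-D3(BJ)/def2-SVP, in electronic energy: the two values count as about the same. For the second solvent, the barrier, counted from the reactant at its lowest located minimum, moves by 0.4 kcal/mol on the way from the gas phase into a conductor-like polarizable continuum model of toluene, at B3LYP-D3(BJ)/def2-SVP, in electronic energy: the two values count as about the same, and the barrier, counted from the reactant at its lowest located minimum, moves by 0.3 kcal/mol on the way from the gas phase into the SMD (solvation model based on density) continuum model of toluene, at B3LYP-D3(BJ)/def2-SVP, in electronic energy: the two values count as about the same.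

Where does the step lead once H2 has arrived on C8?

The step carries a -22.3 kcal/mol reaction energy between the minima at the two ends of the path, in electronic energy at B3LYP-D3(BJ)/def2-SVP in the gas phase. The path ends with a -26.5 kcal/mol reaction energy between the minima at the two ends of the path, in electronic energy at ωB97M-V/def2-TZVP//B3LYP-D3(BJ)/def2-SVP in the gas phase.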